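The bonds to make and break in `C[CH:3]=[O:9].C/[CH:1]=[C:8](/C)N>>C[CH:3]1[O:9][CH:1](C)[C:8]1(C)N` are these: C8-C3 and C1-O9 form, and C8-C1 and C3-O9 each drop to a single bond. The steps classed with this one are steps that start from two molecules, taken from a public data set and computed anew; they share one pattern of bonds with it: a carbon-carbon bond forms, a carbon-oxygen bond forms, a carbon-carbon double bond becomes a single bond and a carbon-oxygen double bond becomes a single bond. The class takes in which changing bonds share an atom and leaves out all else in a structure; in size the members go up to 10 non-hydrogen atoms. What are the two molecules you start from? `C[CH:3]=[O:9]` is acetaldehyde: its carbonyl carbon C3 carries a methyl group and a hydrogen, and O9 is double-bonded to C3. The partner, `C/[CH:1]=[C:8](/C)N`, is an enamine: C1 carries a methyl group and a hydrogen, C8 carries a methyl group and an amino group, and the double bond joins C1 to C8. Which end of each molecule meets which? C3 of the aldehyde meets C8, the carbon with the amino group, and O9 meets C1, the carbon with the hydrogen. At the saddle point the reacting atoms C3, O9, C1 and C8 make up a ring of four atoms. And what is new in the product, `C[CH:3]1[O:9][CH:1](C)[C:8]1(C)N`? You now have a four-membered ring of three carbons and one oxygen, an oxetane, in which O9 bridges C3 and C1 and the amino group stands on C8 beside a methyl group. The geometries come from B3LYP-D3(BJ)/def2-SVP; the barriers, electronic energies in the gas phase, count from the separated molecules. Between B3LYP-D3(BJ)/def2-SVP and ωB97M-V/def2-TZVP this step's barrier moves by +0.8 kcal/mol: from 55.4 kcal/mol to 56.2 kcal/mol. Its class, 193 steps computed alike, has a median of +1.0 kcal/mol for that change, with eight of ten from -0.5 kcal/mol to +3.1 kcal/mol: this step lies inside that span. The class moves by +1.0 kcal/mol in the median, by less than its allowance; on a single step the median may help or not; the barrier at ωB97M-V/def2-TZVP of a next step computed alike is estimated by its barrier at B3LYP-D3(BJ)/def2-SVP with the class's median added, give or take 2.1 kcal/mol: eight of ten or more of the counted steps lay inside. Taken as it is, this step's barrier at B3LYP-D3(BJ)/def2-SVP misses the one at ωB97M-V/def2-TZVP by 0.8 kcal/mol; adding the median gives 56.4 kcal/mol and leaves 0.2 kcal/mol: within the allowance. This step is one of the 193 steps counted.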